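`C[CH:2]([OH:8])[C:4](C)(N)[CH:7](N)O`

We have a short carbon chain on the board. C2 carries a methyl group and the hydroxyl oxygen O8. Its neighbour C4 carries a methyl group, an amino group and the carbon C7. C7 in turn carries an amino group and a hydroxyl group of its own. C4 has no hydrogen on it, while C2 and C7 have one each.

Let us write the step out: `C[CH:2]([OH:8])[C:4](C)(N)[CH:7](N)O>>C[CH:2]([CH:7](N)O)[C:4](C)(N)[OH:8]`. Reading across the arrow, O8 leaves C2 and ends on C4, while C7 leaves C4 and ends on C2. Thus C2-O8 and C4-C7 break, and C7-C2 and C4-O8 form. The reacting atoms form a ring of four atoms at the transition state.

The forecaster pictured a double shift across C2-C4. The forecaster reasoned that both migrating groups would have to bridge that bond at once. It judged such an arrangement electronically poor. It expected the amino group on C4 to ease the barrier somewhat by taking up the electron deficiency at that carbon. The forecaster reasoned that O8 would start to leave C2 and that the demand created there would pull C7 across. The forecaster argued that C4 would release C7 only once the nitrogen shared its cationic character. It therefore expected C7-C2 to run ahead of C4-C7. It expected the transition state to sit midway, with both groups bridging. It also expected the hydroxyl transfer to trail the carbon transfer, and it concluded that the path would run in two stages.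

Now we follow the atoms along the path. What follows is electronic energy at B3LYP-D3(BJ)/def2-SVP in the gas phase wherever nothing else is named, with each barrier counted from the minimum at the reactant end of the path. The charges are IAO charges and the bond orders are of Wiberg's kind, in the IAO basis.

Our eyes go to C4-C7 and C2-O8, the two bonds that break. 26% into the stretch of the path in which the bonds change, the electronic energy at B3LYP-D3(BJ)/def2-SVP in the gas phase stands at 67.6 kcal/mol above the minimum at the reactant end of the path; C7-C2 is 2.50 Å long (bond order 0.05), C4-O8 is 2.41 Å long (0.03), C4-C7 is 2.25 Å long (0.55), C2-O8 is 1.65 Å long (0.79).

Where does the transition state lie? The transition state comes at 46% of the stretch of the path in which the bonds change. The blind forecast that the transition state would be central holds: the four forming and breaking bonds have made 50% of their change in bond order at the transition state, on average: by that measure (under 40% early, over 60% late) it is central; where it lies on the way, in per cent of the stretch, is another measure.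

Now for the height of that saddle point. The calculation arrives at a barrier of 98.0 kcal/mol in electronic energy above the minimum at the reactant end of the path at ωB97M-V/def2-TZVP//B3LYP-D3(BJ)/def2-SVP in the gas phase. The path itself carries a barrier of 93.9 kcal/mol in electronic energy above the minimum at the reactant end of the path at B3LYP-D3(BJ)/def2-SVP in the gas phase. The blind forecast of 55.0 kcal/mol for the barrier in electronic energy above the minimum at the reactant end of the path at B3LYP-D3(BJ)/def2-SVP in the gas phase came out 38.9 kcal/mol too low.

Do the bonds change together or one after the other? Along the path C4-O8 lags behind C4-C7, and along the path C4-O8 lags behind C2-O8. The blind forecast that the path would run in two stages does not hold: along the path the bonds change in one stage. On the two carbon bonds, the forecast that C7-C2 would change before C4-C7 along the path has the numbers leaning against it: they put C4-C7 ahead, though not by enough on every measure for a firm call.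

Next we turn to C7-C2 and C4-O8, the two new bonds. 73% into the stretch of the path in which the bonds change, the electronic energy at B3LYP-D3(BJ)/def2-SVP in the gas phase stands at 55.9 kcal/mol above the minimum at the reactant end of the path; C7-C2 is 1.72 Å long (bond order 0.88), C4-O8 is 2.10 Å long (0.52), C4-C7 is 2.48 Å long (0.01), C2-O8 is 2.34 Å long (0.02).

At 73% of that stretch the path is not yet at its end: the energy there lies 58.9 kcal/mol above the minimum at the product end of the path. Across the whole path we have a reaction energy of -3.0 kcal/mol in electronic energy between the minima at the two ends of the path at B3LYP-D3(BJ)/def2-SVP in the gas phase.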